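Question: which bonds does `[CH:3]#[N+:7][O-:6].FC(F)(F)Oc1ccc([C:4]#[N:2])cc1>>FC(F)(F)Oc1ccc(-[c:4]2[o:6][n:7][cH:3][n:2]2)cc1` make and break, and what stands at each reacting atom? The step drawn here, read from left to right, is a 1,3-dipolar cycloaddition of a nitrile oxide to a cyano group. Two bonds have to form, C3-N2 and O6-C4, and the drawing has none that breaks outright. C3-N7, a triple bond in `[CH:3]#[N+:7][O-:6]`, drops to a double bond, and N2-C4, a triple bond in `[N:2]#[C:4]c1ccc(OC(F)(F)F)cc1`, also drops to a double bond. The nitrile oxide `[CH:3]#[N+:7][O-:6]` is a chain of three heavy atoms, C3, N7 and O6: C3 bears one hydrogen, the central N7 carries the formal positive charge, and the end atom O6 carries the formal negative charge. In `[N:2]#[C:4]c1ccc(OC(F)(F)F)cc1` the cyano carbon C4 stands on a benzene ring, and N2 is the end atom of the group, with no substituent of its own. On that benzene ring, the carbon para to C4 bears a trifluoromethoxy group. The product `FC(F)(F)Oc1ccc(-[c:4]2[n:2][cH:3][n:7][o:6]2)cc1` holds a ring of five atoms in the order O6, N7, C3, N2, C4, and it carries no formal charges. The new bond O6-C4 joins the oxygen to the carbon that bears the aryl ring, and the new bond C3-N2 joins the nitrogen to the carbon that bears hydrogen.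

As its zero a barrier has the separated molecules; nothing was optimised in a solvent model: the gas-phase geometries are kept, and the energy in such a model is computed on them as they are; barriers are told in electronic energy, at B3LYP-D3(BJ)/def2-SVP. For this step the calculation gives a barrier of 11.8 kcal/mol in the gas phase and of 14.1 kcal/mol in a conductor-like polarizable continuum model of toluene, a shift of +2.3 kcal/mol with the change of medium. In the class as counted, 66 steps, the same change of medium shifts the barrier by +2.0 kcal/mol in the median, and by +1.4 kcal/mol to +2.7 kcal/mol in eight of ten; this step belongs to those counted and lies within that span. Should a further step of the class come up, the class's rule gives that step's barrier in the conductor-like model of toluene as the one in the gas phase plus 2.0 kcal/mol; the margin that goes with the estimate is 0.7 kcal/mol, the farthest that the span runs from its median; that margin is on the change of medium alone. For the step at hand, 11.8 kcal/mol plus 2.0 kcal/mol gives 13.8 kcal/mol; the barrier computed in the conductor-like model of toluene is 14.1 kcal/mol, and that leaves 0.3 kcal/mol, inside the margin; with nothing added the gap would be 2.3 kcal/mol.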